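`[c:2]1([NH:8][C:4](c2ccco2)=O)[c:7]([cH:9]c2cnc(nc2n1)C)-[c:11]1[c:1]([Cl:5])ccc[c:3]1[Cl:6]`

A: Which groups sit beside C11-C7, the bond joining the dichlorophenyl ring to the fused pair of rings, where N8 links C2 to a furan carbonyl?

`[c:2]1([NH:8][C:4](c2ccco2)=O)[c:7]([cH:9]c2cnc(nc2n1)C)-[c:11]1[c:1]([Cl:5])ccc[c:3]1[Cl:6]`

B: Of the four atoms beside the axis, C2 bears a nitrogen substituent, C9 bears a hydrogen, C3 bears a chlorine and C1 bears a chlorine.

A: What does the moving part do?

B: What happens here is a rotation around the bond linking two aromatic rings, by way of the flat form.

A: Which atoms meet on the way through?

B: Going through the plane brings C3 past C9 and C1 past C2.

A: Where do the numbers come from?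

B: Coordinates and energies are those of a neural network potential named OrbMol v2.

A: The forecaster, who saw only the drawing, first placed the dichlorophenyl ring almost perpendicular to the bicycle, leaning a little away from the amide, with both chlorines kept clear of N8 and H9. Passage through the plane, the forecaster reasoned, forced both contacts at once, with Cl5 driven severely into N8 and Cl6 moderately into H9. Relief seemed available, as the amide could twist out of the ring plane, N8 could bend away, C11-C7 could stretch, and the rings could splay and buckle. That relief kept the barrier below those of biaryls with heavy groups at every ortho position, yet the forecaster still judged it high, in line with biaryls keeping a single ortho hydrogen. Conjugation lost at the perpendicular start cost little, so the planar form offered almost no compensation. On those grounds the forecaster committed to a single figure.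

B: The potential stands in for ωB97M-V/def2-TZVPD. Before the turn the twist of one ring against the other is about 85°, at the transition state 17°, after the turn about 80°. For the twist at the start the guess, 85°, equals what was computed.

A: What does the geometry look like along the path?

B: The dihedral angle C3-C11-C7-C2 is -163° in the transition state. On the edge where C3 faces C9, the closest contact at the transition state is Cl6···H9 at 2.38 Å. On the edge where C1 faces C2, the closest contact at the saddle point is Cl5···N8 at 2.88 Å. C11-C7 runs from 1.49 Å before the turn to 1.50 Å in the transition state and to 1.49 Å after the turn. Before the turn the angle C3-C11-C7 is 122°, at the transition state 119°, after the turn 122°. A turn about C2-N8 comes with the motion.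

A: And the energy?

B: Counting starts at the starting minimum, with gas-phase electronic energy, unless said otherwise. The path passes through a saddle point 30.3 kcal/mol above the start in electronic energy. The path was followed from a single initial conformer. The thermal treatment gives 32.3 kcal/mol as the free energy of activation at 298 K (Grimme's treatment of low modes). The guess of 21.0 kcal/mol for the barrier in electronic energy was 9.3 kcal/mol too low.

A: How do the two ends compare?

B: The end minus the start comes to 0.3 kcal/mol in electronic energy, and the two count as level. In free energy at 298 K, the end minus the start is 0.6 kcal/mol.

A: Which other sense of turning is there?

B: One ring is symmetric about the axis in the drawing, so a turn in the opposite sense brings equivalent atoms together; it was not computed.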